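Exam question: which bonds change in the step `N[CH:7]=[O:9].C[C:6](=O)[C:1](N)=O>>C[C:6](=O)[O:9][CH:7](N)[C:1](N)=O`, how does the step run, and how high is its barrier?

On C7 sit an amino group and a hydrogen, and C7 is double-bonded to O9. On C6 sit a methyl group and a double-bonded oxygen. C6 is joined to C1, and C1 carries an amino group and a double-bonded oxygen of its own, so two carbonyl carbons stand next to each other in this partner. In the drawn product, C6 keeps its methyl group and its double-bonded oxygen and is bound to O9, which makes it the carbon of an ester group. C7 now bears the hydrogen, the amino group, O9 and C1. C1 is thus bonded to C6 on the left and to C7 on the right, so the amide fragment changes its carbon partner. Two bonds form, C7-C1 and C6-O9. One bond breaks, C6-C1. C7-O9 drops to a single bond. The reacting atoms C1, C6, O9 and C7 form a ring of four atoms at the transition state.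

From the structures one would expect a polarity match to start the event. The forecaster reasoned that the amino group on C7 would push electron density into the carbonyl and that O9 would thereby be a good nucleophile. It judged C6 to be unusually electrophilic because of the amide carbonyl group beside it. Contact between C6 and O9 should then develop first, and the forecaster expected C1 to slide toward C7 only once O9 was well attached. The forecaster argued that C1 would be a poor migrating group, so the migration should be costly and pushed late. Since the cleavage of C6-C1 would be the hardest event, the transition state should sit late and close to the product geometry. The path should show two stages, an addition and then a migration with cleavage. The forecaster thought that inserting a neutral carbonyl group into a carbon-carbon single bond with no catalyst would be a costly event.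

Now to the path itself. For this path, the level is B3LYP-D3(BJ)/def2-SVP in the gas phase and the energies are given in electronic energy, unless something else is named; a barrier is counted from the complex of the two partners. For its bonds, the bond orders are of Wiberg's kind, in the IAO basis.

The atoms to look at are the pairs C7 and C1, C6 and O9, C6 and C1. At 2% of the stretch of the path in which the bonds change the electronic energy at B3LYP-D3(BJ)/def2-SVP in the gas phase is 23.1 kcal/mol above the complex of the two partners, with C7-C1 at 2.59 Å (bond order 0.01), C6-O9 at 2.14 Å (0.10), C6-C1 at 1.63 Å (0.83).

Where does the transition state lie? The transition state comes at 43% of the stretch of the path in which the bonds change. How far have the three bonds come there? At 43% of the stretch of the path in which the bonds change the electronic energy at B3LYP-D3(BJ)/def2-SVP in the gas phase is 64.3 kcal/mol above the complex of the two partners, with C7-C1 at 2.19 Å (bond order 0.26), C6-O9 at 1.57 Å (0.64), C6-C1 at 2.07 Å (0.35). The calculation gives a 64.3 kcal/mol barrier in electronic energy above the complex of the two partners at B3LYP-D3(BJ)/def2-SVP in the gas phase. Beside it stands a 64.6 kcal/mol barrier in electronic energy above the complex of the two partners at ωB97M-V/def2-TZVP//B3LYP-D3(BJ)/def2-SVP in the gas phase. On the height of the barrier, the blind forecast of 54.0 kcal/mol for the barrier in electronic energy above the complex of the two partners at B3LYP-D3(BJ)/def2-SVP in the gas phase came out 10.3 kcal/mol too low. As for where the saddle point sits, the blind forecast that the transition state would be late does not hold: judged by how far the bond changes have come, the transition state is central.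

Do the bonds change together or one after the other? Along the path C6-C1 and C6-O9 change together. C6-O9 reaches half of its change at 40% of the stretch of the path in which the bonds change, and C6-C1 reaches half of its change at 39% of that stretch. C7-C1 reaches half of its change at 52% of that stretch. At the transition state, C6-O9 is further along than C7-C1. Concerning the sequence, the blind forecast that C6-O9 would change before C7-C1 along the path has the numbers leaning for it: they put C6-O9 ahead, though not by enough on every measure for a firm call. The forecast that the path would run in two stages does not hold: the path has a single stage.

Beyond the saddle point, the same three pairs of atoms are the ones to read. At 76% of the stretch of the path in which the bonds change the electronic energy at B3LYP-D3(BJ)/def2-SVP in the gas phase is 31.5 kcal/mol above the complex of the two partners, with C7-C1 at 1.74 Å (bond order 0.80), C6-O9 at 1.38 Å (0.95), C6-C1 at 2.45 Å (0.02). At 76% of that stretch the path is not yet at its end: the energy there lies 31.9 kcal/mol above the minimum at the product end of the path. The step has a -0.4 kcal/mol reaction energy in electronic energy between the minima at the two ends of the path at B3LYP-D3(BJ)/def2-SVP in the gas phase.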